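The ethyl member: `CCC(C)(C)[C:6]#[CH:1].C[S:8][OH:9]>>CCC(C)(C)[C:6](=[CH2:1])[S@:8](C)=[O:9]`. The trifluoroacetyl member: `CC(C)(C(=O)C(F)(F)F)[C:6]#[CH:1].C[S:8][OH:9]>>CC(C)(C(=O)C(F)(F)F)[C:6](=[CH2:1])[S@:8](C)=[O:9]`. As drawn, from left to right, either reaction is a syn addition of a sulfenic acid to an alkyne over five centres, giving the vinyl sulfoxide.

One group is swapped between the two structures: the ethyl group of the ethyl member is a trifluoroacetyl group, a carbonyl carbon bearing a trifluoromethyl group, in the trifluoroacetyl member. The rest of the drawing is identical. Each alkyne is terminal: C1 carries its own hydrogen and is triple-bonded to C6, and C6 is bonded to a quaternary carbon that bears two methyl groups and the varied group. The partner in both reactions is the same sulfenic acid, with a methyl group on sulfur S8, which is bonded to oxygen O9, and O9 carries the hydrogen H9. Two bonds form, C1-H9 and C6-S8, and one breaks, O9-H9. C1-C6 is drawn as a triple bond on the left and a double bond on the right, and S8-O9 as a single bond on the left and a double bond on the right. The varied group sits on no reacting atom but on a neighbour of one: the quaternary carbon stands between it and C6. Each product is a vinyl sulfoxide: C6 now bears the sulfur, with its methyl group and its oxygen, and C1 has become a methylene end.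

The zero of both barriers is the separated molecules; at 1.0 kcal/mol or less a gap counts as too close to call; every barrier below is computed at B3LYP-D3(BJ)/def2-SVP in the gas phase; no structure is optimised anew for the other kind of energy: geometries and harmonic frequencies are those of B3LYP-D3(BJ)/def2-SVP; a zero-point-corrected energy holds the electronic energy and the zero-point energy of the harmonic vibrations. In electronic energy the calculation gives 6.5 kcal/mol for the ethyl member and 3.6 kcal/mol for the trifluoroacetyl member; the trifluoroacetyl member's is the lower by 2.9 kcal/mol. The ethyl member comes to a barrier of 5.0 kcal/mol in the zero-point-corrected energy, the trifluoroacetyl member to one of 2.5 kcal/mol: the trifluoroacetyl member has the lower one, by 2.5 kcal/mol. The ethyl member's barrier moves by -1.5 kcal/mol from electronic energy to the zero-point-corrected energy, the trifluoroacetyl member's by -1.1 kcal/mol; taken as the trifluoroacetyl member's barrier less the ethyl member's, the gap is -2.9 kcal/mol in electronic energy and -2.5 kcal/mol in the zero-point-corrected energy, a move of 0.4 kcal/mol. Among 208 counted pairs that 166 reactions of the class form, by size, the median move is 1.3 kcal/mol for a barrier and 0.2 kcal/mol for a gap, and eight gaps of ten move by 0.4 kcal/mol or less; counted over the 96 pairs whose gap is called in electronic energy: the same order in the zero-point-corrected energy in 91, the other order in none, too close to call in 5; this pair is among those counted. When a further pair of the class is taken up, the gap in the zero-point-corrected energy is usually found within 0.4 kcal/mol of the gap in electronic energy; against a gap's 0.2 kcal/mol, a barrier's own median move is 1.3 kcal/mol: twice as much or more; none of these numbers says how accurate the harmonic treatment is. With 0.4 kcal/mol, the move of this pair's gap lies within the 0.4 kcal/mol that eight of ten keep; the trifluoroacetyl member has the lower barrier in electronic energy and in the zero-point-corrected energy alike: the order holds.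

How often such an estimate holds was counted on some computed cases of the class; for further cases it may hold less often.

Outside that comparison, on the same geometries, the more reliable ωB97M-V/def2-TZVP gives electronic barriers of 13.0 kcal/mol for the ethyl member and 10.7 kcal/mol for the trifluoroacetyl member.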